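Question: how does the step `C=C[C:6]#[N+:4][O-:5].C/[CH:7]=[N:3]/C>>C=C[C:6]1=[N:4][O:5][C@H:7](C)[N:3]1C` run, from the drawn structures to its barrier and its end point?

Which of the two new bonds of the ring changes first, and what does the whole passage cost?

As drawn, from left to right, this step is a 1,3-dipolar cycloaddition of a nitrile oxide to an imine. Partner A is `C=C[C:6]#[N+:4][O-:5]`, which bears N4, O5 and C6, and partner B is `C/[CH:7]=[N:3]/C`, which bears N3 and C7.

Start with the drawing. Two bonds form, C6-N3 and O5-C7, and as drawn none breaks. These two bonds join C6, N4, O5, C7 and N3 into a ring of five atoms. C6 bears a vinyl group, which stays outside the ring. N3 carries a methyl group, and C7 carries a methyl group and a hydrogen. C6-N4 is drawn triple in partner A and double in the product. N3-C7 drops to a single bond. In partner A, N4 carries a positive and O5 a negative formal charge, and the product shows neither.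

That leaves several questions open. How long are the new bonds at the transition state? How far has each come? Where between reactants and product does the saddle point lie? Which partner gives electrons, and what does it cost to bend each partner into shape?

The optimised structure has lengths of 2.03 Å for C6-N3 and 2.52 Å for O5-C7 at the transition state. The product end of the path has a C6-N3 distance of 1.40 Å at the product end of the path and an O5-C7 distance of 1.43 Å.

Here by bond order is meant the Wiberg bond order in the IAO basis, by charge the IAO charge, at B3LYP-D3(BJ)/def2-SVP. The transition state carries a C6-N3 bond order of 0.33 at the transition state and an O5-C7 bond order of 0.14. The same structure shows a C6-N4 bond order of 2.03, an N3-C7 bond order of 1.73 and an N4-O5 bond order of 1.37. C6-N3 stands at 30% of its change in bond order, and O5-C7 stands at 15% of its change in bond order. On average the two forming bonds stand at 22% of their change in bond order, and the saddle point is early. Along the path C6-N3 changes before O5-C7, and the path runs in two stages through a single transition state, with no minimum between them.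

Now the electrons. Partner B has given up 0.12 e of charge at the transition state, and partner A has taken up 0.12 e of charge at the transition state. On the frontier orbitals, the gap from the HOMO of partner A to the LUMO of partner B at B3LYP-D3(BJ)/def2-SVP, 6.8 eV, is larger than the gap from the HOMO of partner B to the LUMO of partner A at B3LYP-D3(BJ)/def2-SVP, 5.2 eV.

Now the energies: energies are given in electronic energy at M06-2X/def2-TZVP//B3LYP-D3(BJ)/def2-SVP in the gas phase, unless something else is named, and a barrier is counted from the separated molecules. Bending each partner into its shape at the saddle point is a cost of its own: the electronic distortion energy of partner B at B3LYP-D3(BJ)/def2-SVP in the gas phase, 2.5 kcal/mol, is smaller than that of partner A, 18.8 kcal/mol. Against this stands an electronic interaction energy of -16.4 kcal/mol between the two distorted partners at the transition state at B3LYP-D3(BJ)/def2-SVP in the gas phase.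

How high is the barrier? The calculation gives a barrier in electronic energy above the separated molecules at M06-2X/def2-TZVP//B3LYP-D3(BJ)/def2-SVP in the gas phase that comes to 11.1 kcal/mol.

Where does the step end? It ends with a reaction energy in electronic energy between the separate, relaxed molecules of the two sides at M06-2X/def2-TZVP//B3LYP-D3(BJ)/def2-SVP in the gas phase that comes to -41.5 kcal/mol.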